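The molecule is drawn here: `C[C@@H]1CNC[C@H](C)N1c1ccc(-c2cn3n[cH:3][c:6](-[c:2]4[cH:5]ccc5c(S(N)(=O)=O)cc[cH:10][c:7]54)[c:4]3[n:9]c2)cc1`. Structures and energies come from OrbMol v2, which is a neural network potential. At one end of the drawing lies a piperazine ring, with a methyl group on each carbon flanking the nitrogen that bears the aryl group. That nitrogen bonds to a benzene ring, and the opposite corner of this benzene ring bonds to the six-membered ring of a fused bicycle, a pyrazole joined to a pyrimidine. The five-membered ring of that bicycle holds C3, C4 and C6, with C4 at the fusion and N9 next to it in the six-membered ring. From C6 the bond C6-C2 leads to a naphthalene, whose other ring carries a sulfonamide group. This bond is the moving part. The step is a turn around the bond linking two aromatic rings, through the flat form. Next to the axis, C7 belongs to a fused ring, C5 bears a hydrogen, C4 belongs to a fused ring and C3 bears a hydrogen. In the flat form C4 lines up with C5, and C3 with C7.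

The forecaster, given only the drawing and the motion, began by noting that the five-membered ring splays its exocyclic angles outward, which set the neighbours of C6 farther from the naphthalene than those of a six-membered ring and pointed to a lower barrier than in a phenylnaphthalene. In the flat form it saw H3 driven into the peri hydrogen H10, and it took this hydrogen-hydrogen clash as the dominant cost. The other edge looked gentler, with H5 pointing toward N9, whose lone pair could accept a weak contact and leave that side neutral or slightly helpful. It reckoned that bond-angle widening and some buckling of the naphthalene would relieve part of the strain at the flat geometry. Conjugation between the electron-rich fused ring and the naphthalene seemed to offer a small stabilisation when flat, though too little to overcome the peri clash. The minimum therefore had to be clearly twisted, a little less so than for a six-membered aryl partner. The sulfonamide and the distant aryl piperazine it set aside as spectators, and on these reasons it named its figure for the barrier.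

The potential was built to copy ωB97M-V with def2-TZVPD. The twist about C6-C2 is about 50° at the outset, 2° at the top and about 50° at the finish. The dihedral angle C4-C6-C2-C7 measures -177° at the top. Where C4 passes C5, N9···H5 closes to 2.12 Å at the top. Where C3 passes C7, the nearest approach is H3···H10 at 1.70 Å. The angle C6-C2-C7 moves from 122° through 126° at the top to 122°. At the top C6-C2 comes to 1.49 Å; it is 1.47 Å at the outset and 1.47 Å at the finish.

Counting starts at the first minimum, with gas-phase electronic energy. The computation yields a 6.2 kcal/mol barrier. A single initial conformer lies behind the barrier. The end lies at 0.0 kcal/mol against the start, which counts as level. The passage with C4 facing C7 was not computed. On the barrier the forecaster named 6.5 kcal/mol, which is 0.3 kcal/mol too high. For the twist at the start the guess, 50°, equals what was computed.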